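`C=C[C:5](C)=[C:4]=O.C1[CH:9]=[CH:7]1>>C=C[C@:5]1(C)[C:4](=O)[C@H:9]2C[C@@H:7]12`

The step drawn here, read from left to right, is a [2+2] cycloaddition of a ketene with an alkene to a cyclobutanone.

Two bonds have to be made: C5-C7 forms and C4-C9 forms. C5-C4 drops to a single bond, and C9-C7 drops to a single bond. One molecule is a ketene, with C4 as its central carbon, doubly bonded to oxygen and to C5. C5 carries a methyl group and a vinyl group. The other molecule is cyclopropene: C9 and C7 are the two carbons of its double bond, each with one hydrogen, and a methylene carbon joins them in a three-membered ring. In the product, a four-membered ring of C5, C4, C9 and C7 shares the C9-C7 edge with that three-membered ring. C4 is the ketone carbon of the new ring, and the drawing fixes the configuration at C5, C7 and C9.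

The barriers told here are electronic energies, all at B3LYP-D3(BJ)/def2-SVP; the geometries are those optimised in the gas phase, and a solvent model enters by single-point energies on them; as its zero a barrier has the separated molecules. The barrier of this step is 16.1 kcal/mol in the gas phase, 14.7 kcal/mol in a conductor-like polarizable continuum model of acetonitrile; the shift with the change of medium is -1.4 kcal/mol. Taking the 72 counted steps of the class together, eight of ten shifts lie from -5.8 kcal/mol to -1.8 kcal/mol, around a median of -3.5 kcal/mol; this step belongs to those counted and lies above that span. With a further step of the class in view, take 3.5 kcal/mol off its barrier in the gas phase to estimate the one in the conductor-like model of acetonitrile, plus or minus 2.3 kcal/mol, the span's greatest distance from the median; the margin tells how well the one medium's barrier can stand in for the other's, nothing on the continuum model's accuracy; at 2.3 kcal/mol the margin is over half of the median's 3.5 kcal/mol: the rule says which way the barrier shifts rather than how far. Carried out on this step, the rule gives 16.1 kcal/mol less 3.5 kcal/mol, that is 12.6 kcal/mol; the calculation in the conductor-like model of acetonitrile gives 14.7 kcal/mol, so that 2.1 kcal/mol lies between the two, inside the margin; had nothing been taken off, only 1.4 kcal/mol would lie between the two: this step is served better without the rule; a step past the span's end nearer the median may still be inside the margin, which goes by the longer side.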